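In `C[C:2](=O)[O:4]/[CH:6]=[CH:8]\[CH:1]=[N:3]\c1ccc(Br)cc1>>C[C:2](=O)[N:3](c1ccc(Br)cc1)/[CH:1]=[CH:8]\[CH:6]=[O:4]`, an acetyl group sits on O4 and a bromophenyl ring sits on N3. O4 is bonded to C6, C6 is double-bonded to C8, C8 is joined to C1, and C1 is double-bonded to N3.

The step drawn here, read from left to right, is a 1,5-shift of an acyl group from oxygen to nitrogen.

What has to change? N3-C2 forms and O4-C2 breaks. C1-C8 rises to a double bond and C6-O4 rises to a double bond. N3-C1 drops to a single bond and C8-C6 drops to a single bond.

Which way should the energy go? The forecaster reasoned that an ester carbon-oxygen bond and an imine double bond would be traded for an amide carbon-nitrogen bond and an aldehyde carbonyl. It argued that nitrogen would donate more strongly into the carbonyl than oxygen. The forecaster judged a conjugated aldehyde to be sturdier than an enol ester double bond plus an imine. It expected the product to keep its conjugation, and it concluded that the step would run downhill.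

What should the climb cost? The forecaster reasoned that the lone pair on N3 would be partly delocalized into the bromophenyl ring. It thought that this would lower the nucleophilicity of N3. The acetyl carbonyl was thought to be only moderately electrophilic. The forecaster judged the cyclic path easy to reach in the cis chain, yet it expected the weak nucleophile to demand real activation.

How high is the barrier, then? Unless something else is named, an energy here is an electronic energy at ωB97M-V/def2-TZVP on geometries from B3LYP-D3(BJ)/def2-SVP in the gas phase, and a barrier is counted from the reactant at its lowest located minimum. The calculation arrives at a barrier in electronic energy above the reactant at its lowest located minimum at ωB97M-V/def2-TZVP//B3LYP-D3(BJ)/def2-SVP in the gas phase that comes to 16.1 kcal/mol. The blind forecast of 27.0 kcal/mol for the barrier in electronic energy above the reactant at its lowest located minimum at ωB97M-V/def2-TZVP//B3LYP-D3(BJ)/def2-SVP in the gas phase was 10.9 kcal/mol too high.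

What do other levels make of the same structures? Keeping the structures of the saddle point and of the minima on both sides as B3LYP-D3(BJ)/def2-SVP gave them, the barrier in electronic energy above the reactant at its lowest located minimum in the gas phase is 13.3 kcal/mol at B3LYP-D3(BJ)/def2-SVP, 17.9 kcal/mol at M06-2X/def2-TZVP, 12.6 kcal/mol at PBE0-D3(BJ)/def2-SVP, 16.7 kcal/mol at ωB97X-D/def2-TZVP and 16.1 kcal/mol at ωB97M-V/def2-TZVP.

Three shifts against the level that supplied the geometries come next. In electronic energy in the gas phase, the change from B3LYP-D3(BJ)/def2-SVP to M06-2X/def2-TZVP//B3LYP-D3(BJ)/def2-SVP raises the barrier, counted from the reactant at its lowest located minimum, by 4.6 kcal/mol. In electronic energy in the gas phase, the change from B3LYP-D3(BJ)/def2-SVP to PBE0-D3(BJ)/def2-SVP//B3LYP-D3(BJ)/def2-SVP moves the barrier, counted from the reactant at its lowest located minimum, by 0.7 kcal/mol, which counts as about the same. In electronic energy in the gas phase, the change from B3LYP-D3(BJ)/def2-SVP to ωB97X-D/def2-TZVP//B3LYP-D3(BJ)/def2-SVP raises the barrier, counted from the reactant at its lowest located minimum, by 3.4 kcal/mol.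

Where does the step lead? The step has a -3.2 kcal/mol reaction energy in electronic energy between the minima at the two ends of the path at ωB97M-V/def2-TZVP//B3LYP-D3(BJ)/def2-SVP in the gas phase. It also has a -4.3 kcal/mol reaction energy in electronic energy between the minima at the two ends of the path at B3LYP-D3(BJ)/def2-SVP in the gas phase. The calculation adds a -0.8 kcal/mol reaction energy in electronic energy between the separate, relaxed molecules of the two sides at ωB97M-V/def2-TZVP//B3LYP-D3(BJ)/def2-SVP in the gas phase. The blind forecast of -12.0 kcal/mol for the reaction energy in electronic energy between the separate, relaxed molecules of the two sides at ωB97M-V/def2-TZVP//B3LYP-D3(BJ)/def2-SVP in the gas phase was 11.2 kcal/mol too low.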